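`C/[C:5](=[N:2]\c1ccccc1Cl)[O:1][c:4]1ccccc1`

The bonds at stake are C4-N2 and C4-O1, in this reaction: `C/[C:5](=[N:2]\c1ccccc1Cl)[O:1][c:4]1ccccc1>>C[C:5]([N:2](c1ccccc1Cl)[c:4]1ccccc1)=[O:1]`. This is an isomerisation: one molecule goes in and one comes out, with nothing added to the drawing. The starting material is an open-chain imidate. Its central carbon, C5, carries a methyl group, a double bond to N2 and a single bond to O1. O1 links C5 to a phenyl ring, and C4 is the carbon of that ring bonded to O1. This ring has no substituent. N2 carries a second aromatic ring, a phenyl ring with a chlorine in the ortho position, on the carbon next to the one bonded to N2. In the reaction, the phenyl ring goes from oxygen to nitrogen: C4-O1 breaks and C4-N2 forms. In the same step, O1-C5 rises to a double bond and C5-N2 drops to a single bond. The product is a tertiary amide: N2 bears the two aromatic rings and the carbonyl carbon C5, and O1 is the carbonyl oxygen on C5. This reaction's class has a card (the numbers of one class's reactions, counted together), which rests on 36 reactions of our own computing; each is, as drawn, a Chapman rearrangement; all of them start from an aryl or pyridin-2-yl N-methylimidate, a phenyl acetimidate with an aryl or furyl group on nitrogen, or phenyl N-(3-methoxyphenyl)formimidate, with a second aromatic ring on the imidoyl carbon, on the ring that shifts or on nitrogen. Electronic energies throughout, at ωB97M-V/def2-TZVP//B3LYP-D3(BJ)/def2-SVP in the gas phase; barriers are measured from the minimum at the reactant end of the path. The card's median barrier is 41.0 kcal/mol, and eight of ten of its barriers lie between 39.4 kcal/mol and 44.5 kcal/mol. The card's test on itself: each member is left out in turn and given the median of the others; the mean absolute error is 1.8 kcal/mol, and 53% of the estimates lie within two kcal/mol. For this reaction, left out of the count, the card says 40.8 kcal/mol. Calculated, this reaction's barrier is 44.3 kcal/mol. The range of eight in ten of the card's barriers has this one inside it. The estimate stands 3.5 kcal/mol too low, which is larger than the 1.8 kcal/mol that the card errs by on the mean. At the saddle point, in eight of ten of the card's reactions C4-N2 measures between 1.81 Å and 1.89 Å; the card's estimate is 1.83 Å, the calculated length 1.88 Å; in eight of ten of the card's reactions C4-O1 measures between 1.69 Å and 1.79 Å; the card's estimate is 1.70 Å, the calculated length 1.79 Å.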